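Student: Can you take me along the path of this reaction, `CC(=O)[CH:8]=[N+:5]=[N-:9].COC(=O)C[C:4]#[C:1]C>>COC(=O)C[C:4]1=[C:1](C)[N:9]=[N:5][C@@H:8]1C(C)=O`?

Tutor: Begin with what the drawing shows around the reacting atoms. In `CC(=O)[CH:8]=[N+:5]=[N-:9]`, C8 carries one hydrogen and an acetyl group, and it is bonded to N5, the central nitrogen, which bears the formal plus charge. N9 is the terminal nitrogen and bears the formal minus charge. In `COC(=O)C[C:4]#[C:1]C`, C4 and C1 are the two carbons of the triple bond. C4 carries a methylene group, and that methylene group bears the methyl ester. C1 carries a methyl group.

Now compare with the right-hand side, `COC(=O)C[C:4]1=[C:1](C)[N:9]=[N:5][C@@H:8]1C(C)=O`. The atoms C8, N5, N9, C1 and C4 stand in one ring there, a five-membered ring that holds two nitrogens next to each other. Two bonds form: C8-C4 joins the acetyl-bearing carbon to the carbon next to the methylene group, and N9-C1 joins the terminal nitrogen to the carbon with the methyl group. C8-N5 drops to a single bond. C4-C1 is drawn triple on the left and double on the right. C8 keeps its hydrogen and its acetyl group, and C4 and C1 keep their side chains. The drawing on the right has no formal charges.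

As drawn, from left to right, this step is a 1,3-dipolar cycloaddition of a diazo compound to an alkyne.

Heights and distances are what the drawing leaves open, and the calculation supplies them. Unless something else is named, barriers are counted from the complex of the two partners and given in electronic energy, in the gas phase, at B3LYP-D3(BJ)/def2-SVP. Bond orders are Wiberg bond orders in the IAO basis.

Keep your eye on C8-C4 and N9-C1. Where does the transition state lie? The transition state lies at 33% of the stretch of the path in which the bonds change. At that point, look at the pairs C8 and C4, N9 and C1. 33% of the way along the stretch of the path in which the bonds change, the electronic energy at B3LYP-D3(BJ)/def2-SVP in the gas phase lies 23.8 kcal/mol above the complex of the two partners; C8-C4 measures 2.25 Å (bond order 0.29), N9-C1 measures 2.23 Å (0.29).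

How high is the barrier for this step? The climb comes out as a barrier of 23.8 kcal/mol above the complex of the two partners, in electronic energy at B3LYP-D3(BJ)/def2-SVP in the gas phase. Beside it stands a barrier of 25.6 kcal/mol above the complex of the two partners, in electronic energy at ωB97M-V/def2-TZVP//B3LYP-D3(BJ)/def2-SVP in the gas phase.

How much of their change in bond order have the two forming bonds made at the transition state? The two forming bonds have made 28% of their change in bond order at the transition state, on average: by that measure (under 40% early, over 60% late) it is early; where it lies on the way, in per cent of the stretch, is another measure. The path has a single stage.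

Stay with C8-C4 and N9-C1. 97% of the way along the stretch of the path in which the bonds change, the electronic energy at B3LYP-D3(BJ)/def2-SVP in the gas phase lies 27.6 kcal/mol below the complex of the two partners; C8-C4 measures 1.56 Å (bond order 0.96), N9-C1 measures 1.54 Å (1.00). The point at 97% of that stretch is not the path's end: its energy stands 11.6 kcal/mol above the minimum at the product end of the path. The calculation gives a -39.2 kcal/mol reaction energy between the minima at the two ends of the path, in electronic energy at B3LYP-D3(BJ)/def2-SVP in the gas phase.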